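`C[n:9]1[n:6][n:8][c:4](C2CCCC2)[n:5]1`

Two bonds have to break, C4-N8 and N9-N6, in `C[n:9]1[n:6][n:8][c:4](C2CCCC2)[n:5]1>>C[N-:9][N+:5]#[C:4]C1CCCC1.[N:6]#[N:8]`.

The step drawn here, read from left to right, is a loss of dinitrogen from a 2-substituted tetrazole to a nitrile imine.

What is the reactant? In `C[n:9]1[n:6][n:8][c:4](C2CCCC2)[n:5]1` a five-membered ring holds four nitrogen atoms and one carbon atom, linked in the order N9, N6, N8, C4, N5 and back to N9. N9 carries the methyl group and C4 the cyclopentyl ring; N6, N8 and N5 carry no substituent.

Which atoms leave? N6 and N8 are neighbours, and C4-N8 and N9-N6 are the two ring bonds that tie this pair to the rest of the ring. With both gone, the ring opens and two separate molecules stand on the right of the arrow.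

What is new on that side? `[N:6]#[N:8]` is dinitrogen, with N6-N8 drawn as a triple bond. In `C[N-:9][N+:5]#[C:4]C1CCCC1`, C4-N5 is drawn as a triple bond, N5 bears a formal positive charge and N9 a formal negative charge.

The geometries come from B3LYP-D3(BJ)/def2-SVP; the barriers, electronic energies in the gas phase, count from the minimum at the reactant end of the path.

At B3LYP-D3(BJ)/def2-SVP this step's barrier is 44.0 kcal/mol, at ωB97M-V/def2-TZVP 50.5 kcal/mol: a move by +6.5 kcal/mol.

In its class the 67 steps computed alike have a median move of +7.6 kcal/mol; eight of ten are found in the span from +7.2 kcal/mol to +8.0 kcal/mol: this step lies under the lower end of that span.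

The ωB97M-V/def2-TZVP barrier of a next step computed alike is estimated from its B3LYP-D3(BJ)/def2-SVP barrier by adding the class's median, and 0.4 kcal/mol is the allowance: no fewer than eight of ten counted steps lay within the allowance.

The bare distance between this step's two barriers is 6.5 kcal/mol; after the median is added the sum, 51.6 kcal/mol, stands 1.1 kcal/mol away, outside the allowance.

This step belongs to the 67 steps counted.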